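Look at `CCO[C@]1(C)C[C@H:5]2[CH:9]=[N:2][C@:6]1(C)[N:4]=[N:8]2` and start with the groups. C6 carries a methyl group, C5 carries a hydrogen, and the ring carbon next to C6 carries an ethoxy group and a second methyl group. C5 and C6 are the bridgeheads, joined by the azo bridge N4-N8, the imine bridge C9-N2 and a saturated two-carbon bridge.

What has to change? C6-N4 and N8-C5 break, and N4-N8 ends as the triple bond of `N#N`. C5-C9 rises to a double bond, C6-N2 rises to a double bond, and C9-N2 drops to a single bond. What remains is `CCO[C@]1(C)CC=CN=C1C`, a six-membered ring.

What would you expect from the drawing alone? The forecaster pictured both bridgehead bonds stretching in concert. It reasoned that the azo bridge would merely tighten a double bond to a triple bond. Opening the cage and gaining conjugation should ease the climb further. The forecaster expected the new triple bond, the conjugation and the relaxed ring to make the step strongly downhill. It reasoned that two fragments formed from one would push the same way.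

Now for the energies. What follows is electronic energy at ωB97M-V/def2-TZVP on geometries from B3LYP-D3(BJ)/def2-SVP in the gas phase wherever nothing else is named, with each barrier counted from the reactant at its lowest located minimum.

How high is the saddle point? The calculation finds a barrier in electronic energy above the reactant at its lowest located minimum at ωB97M-V/def2-TZVP//B3LYP-D3(BJ)/def2-SVP in the gas phase that comes to 9.5 kcal/mol. The blind forecast of 28.0 kcal/mol for the barrier in electronic energy above the reactant at its lowest located minimum at ωB97M-V/def2-TZVP//B3LYP-D3(BJ)/def2-SVP in the gas phase came out 18.5 kcal/mol too high.

Bare electronic energy is where the ladder starts. With zero-point energy you arrive at a barrier in electronic energy with zero-point energy above the reactant at its lowest located minimum at ωB97M-V/def2-TZVP//B3LYP-D3(BJ)/def2-SVP in the gas phase that comes to 7.7 kcal/mol. The next rung is enthalpy, with a barrier in enthalpy above the reactant at its lowest located minimum at ωB97M-V/def2-TZVP//B3LYP-D3(BJ)/def2-SVP in the gas phase that comes to 8.0 kcal/mol. Free energy in the harmonic treatment brings a barrier in free energy (harmonic, 1 atm) above the reactant at its lowest located minimum at ωB97M-V/def2-TZVP//B3LYP-D3(BJ)/def2-SVP in the gas phase that comes to 7.4 kcal/mol. Treating the low modes after Grimme gives a barrier in free energy (low modes after Grimme, 1 atm) above the reactant at its lowest located minimum at ωB97M-V/def2-TZVP//B3LYP-D3(BJ)/def2-SVP in the gas phase that comes to 7.5 kcal/mol.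

What about the standard state? The standard state of a free energy says at which pressure or concentration each species is counted, a gas at a fixed pressure or a dissolved species at a fixed concentration. On the concentration scale, the harmonic treatment has a barrier in free energy (harmonic, 1 M) above the reactant at its lowest located minimum at ωB97M-V/def2-TZVP//B3LYP-D3(BJ)/def2-SVP in the gas phase that comes to 7.4 kcal/mol. The Grimme treatment on that scale has a barrier in free energy (low modes after Grimme, 1 M) above the reactant at its lowest located minimum at ωB97M-V/def2-TZVP//B3LYP-D3(BJ)/def2-SVP in the gas phase that comes to 7.5 kcal/mol.

From where is the count made? The minimum at the reactant end of the path is a starting point of its own, and from there the calculation places a barrier in electronic energy above the minimum at the reactant end of the path at ωB97M-V/def2-TZVP//B3LYP-D3(BJ)/def2-SVP in the gas phase that comes to 9.5 kcal/mol.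

That leaves the overall energy of the step. Here the calculation arrives at a -35.4 kcal/mol reaction energy in electronic energy between the separate, relaxed molecules of the two sides at ωB97M-V/def2-TZVP//B3LYP-D3(BJ)/def2-SVP in the gas phase. The blind forecast of -45.0 kcal/mol for the reaction energy in electronic energy between the separate, relaxed molecules of the two sides at ωB97M-V/def2-TZVP//B3LYP-D3(BJ)/def2-SVP in the gas phase came out 9.6 kcal/mol too low.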